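A: The step is `[Rh+2:4]<-1<-2<-3<-4(<-[n:5]5c6ccccc6c(nc5-c5[cH:6]cccc5C)NCc5ccccc5)([O:1]C(C)=[O:3])<-[cH]5[cH]1[cH]4[cH-]2[cH]35>>[Rh+2:4]<-1<-2<-3<-45(<-[O:1]=C(C)[OH:3])(<-[n:5]6c(nc(c7c6cccc7)NCc6ccccc6)-c6[c:6]5cccc6C)<-[cH]5[cH]1[cH]4[cH-]3[cH]52`. As drawn, Rh4-C6 and H6-O3 form, and C6-H6 breaks.

B: In kind, the step is a metalation of an aromatic carbon by rhodium, with the proton passed to a bound carboxylate.

A: Arrows in the drawing mark ligand atoms that lend electrons to the metal, and neighbouring carbons with arrows are held side-on as one unit.

B: Geometries and energies rest on a neural network potential named OrbMol v2.

A: At the start Rh4 bears cyclopentadienyl and acetate. Ring nitrogen N5 also sits on the metal, and the aryl ring carrying C6 hangs off the heterocycle beside it, with a methyl on its other ortho carbon.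

B: The drawing omits it, but at the start C6 is in contact with Rh4. The start is the form with one carboxylate arm free, and the cost of getting there from the chelate is not counted.

A: The whole is a cation with one charge, treated without a counterion. The forecast came blind: it had a note on the starting form, the drawing and the kind of step, and no number.

B: The forecaster took the metal for a cationic, electron-poor rhodium under a small, unsubstituted ring, and reasoned that it should pull hard on aryl carbon C6. It saw the start as already pre-organised, with N5 bound, acetate held through O1 alone and C6 touching the metal, and concluded that the barrier covered only the shift of the proton to O3. That shift through a six-membered array seemed easy to it, and it settled on a modest climb. It pictured a fairly central saddle point, with the metal-carbon bond nearly formed and the departing proton shared with O3. It then weighed the methyl on the other ortho position, which twisted the aryl ring away from the heterocycle, helping the first side-on contact but resisting the flatter five-membered ring of the product. That strain, it judged, offset part of the gain from a strong rhodium-aryl bond, and acetic acid, a weaker donor than acetate, remained on the cation through its carbonyl oxygen. Overall it expected a step close to thermoneutral and slightly downhill.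

A: Now the calculation.

B: OrbMol v2 was fitted to ωB97M-V/def2-TZVPD; a small network taught at this level on similar steps corrected its electronic energies.

A: Electronic energies include no zero-point energy, while a hydrogen moves in this step.

B: The zero is the starting minimum, with gas-phase electronic energy. The calculation finds a climb of 6.5 kcal/mol to the saddle point. The path was followed from one initial conformer.

A: The forecast of 9.0 kcal/mol for the barrier ended up 2.5 kcal/mol too high.

B: The end lies 12.2 kcal/mol below the start. For end minus start the forecast was -1.5 kcal/mol, 10.7 kcal/mol too high.

A: At the end, Rh4, C6, N5 and the two carbons between them close a five-membered ring, and acetic acid sits on the metal through O1. Rh4-C6 runs from 2.51 Å at the start to 2.18 Å in the transition structure and to 2.02 Å at the end. For Rh4-C6 at the saddle point the guess was 2.19 Å, 0.01 Å too long.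

B: At the start C6-H6 is 1.09 Å, at the transition state 1.29 Å. On C6-H6 in the transition structure the forecaster said 1.33 Å, which is 0.04 Å too long.

A: H6-O3 is 1.37 Å at the saddle point and 0.98 Å at the end. The angle C6-H6-O3 measures 168° in the transition structure.

B: At the saddle point Rh4-N5 comes to 2.08 Å; it is 2.08 Å at the start and 2.07 Å at the end. At the transition state Rh4-O1 reads 2.07 Å; it is 2.03 Å at the start and 2.14 Å at the end. The angle N5-Rh4-C6 is 77° in the transition state and 78° at the end. The angle O1-Rh4-C6 is 101° at the saddle point.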